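On seeing `C[C:1](=[O:3])C[CH2:6][C:8](C)(C)[NH2:5]` drawn beside `C[C:8](C)=[NH:5]` and `C[C:1]1([OH:3])C[CH2:6]1`, the forecaster thought of a cyclic fragmentation. What do the structures alone say? C6-C1 forms and closes the three-membered ring of the alcohol. C8-C6 breaks. H5 changes places: N5-H5 breaks and O3-H5 forms. The imine fragment departs with C8 and N5.

The forecaster reasoned that a ketone and an amine would be traded for an imine and an alcohol on a small ring, and that the products should therefore lie above the reactant in energy. It reasoned that the methyl groups on C8 and on C1 would help somewhat, but it thought that they could not make up for the cost of the small ring. The forecaster pictured a cyclic saddle point with a migrating hydrogen and a poor alignment for the ring closure, and it expected an awkward geometry and a costly climb. Because the step should cost energy overall, the forecaster concluded that the saddle point would come late. It expected the breaking carbon-carbon bond to be much stretched there, and it expected the new oxygen-hydrogen bond to be almost made.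

What has to be known before any of this can be weighed? The geometry of the saddle point comes before everything else. The reacting atoms form a ring of six atoms there, and the optimised structure has a single imaginary frequency of 620i cm-1. How long is the breaking carbon-carbon bond? It starts as C8-C6 measuring 1.56 Å at the reactant end of the path, and the saddle point shows C8-C6 measuring 2.52 Å at the transition state. The forecast of 2.15 Å for C8-C6 is 0.37 Å shorter than the calculated value. And where is the hydrogen? The optimised saddle point has O3-H5 measuring 1.42 Å, beside N5-H5 measuring 1.12 Å. On that contact, the forecast of 1.20 Å for O3-H5 is 0.22 Å shorter than the calculated value.

Lengths do not say how much bonding has changed, and a second yardstick is needed. Its definition is needed once: by bond order is meant the Wiberg bond order in the IAO basis, by charge the IAO charge, at B3LYP-D3(BJ)/def2-SVP. For the carbon skeleton, C8-C6 stands at 73% of its change in bond order at the transition state, and C6-C1 stands at 55% of its change in bond order. For the hydrogen transfer, N5-H5 stands at 33% of its change in bond order, and O3-H5 stands at 31% of its change in bond order. Over the whole set, the four forming and breaking bonds have made 48% of their change in bond order on average. Where on the path does that place the saddle point? The blind forecast that the transition state would be late does not hold: the saddle point is central.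

How high is the climb, and from where is it counted? The convention is this: barriers are counted from the minimum at the reactant end of the path; unless something else is named they are given in electronic energy, in the gas phase, at ωB97M-V/def2-TZVP//B3LYP-D3(BJ)/def2-SVP. The two ends of the path differ by a reaction energy in electronic energy between the minima at the two ends of the path at ωB97M-V/def2-TZVP//B3LYP-D3(BJ)/def2-SVP in the gas phase that comes to 27.9 kcal/mol. How much does the choice of functional matter? The geometry level itself gives a barrier of 63.1 kcal/mol in electronic energy above the minimum at the reactant end of the path at B3LYP-D3(BJ)/def2-SVP in the gas phase. A second functional on the same geometries yields a barrier of 67.8 kcal/mol in electronic energy above the minimum at the reactant end of the path at M06-2X/def2-TZVP//B3LYP-D3(BJ)/def2-SVP in the gas phase. The reference for the comparison is a barrier of 69.6 kcal/mol in electronic energy above the minimum at the reactant end of the path at ωB97M-V/def2-TZVP//B3LYP-D3(BJ)/def2-SVP in the gas phase. The blind forecast of 60.0 kcal/mol for the barrier in electronic energy above the minimum at the reactant end of the path at ωB97M-V/def2-TZVP//B3LYP-D3(BJ)/def2-SVP in the gas phase lies 9.6 kcal/mol under the calculated value.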